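Trust the drawing and nothing else for now. Begin at the reactant end of the path, with `C[C:8]1(C)[CH:9]=[CH:3][C:7](c2ccco2)=[CH:5][S:6]1`, where no bond has started to change. The drawing shows a ring of six atoms, one of them sulfur. Going round it, S6 is bonded to C5 and to C8, C5 to C7, C7 to C3, C3 to C9, and C9 back to C8. C8 bears two methyl groups and no hydrogen, and C7 bears the furan ring. Two double bonds are drawn in the ring, on C9-C3 and on C7-C5; S6-C8, S6-C5, C8-C9 and C3-C7 are drawn single.

The step as drawn is `C[C:8]1(C)[CH:9]=[CH:3][C:7](c2ccco2)=[CH:5][S:6]1>>C[C:8](C)=[CH:9]/[CH:3]=[C:7](/c1ccco1)[CH:5]=[S:6]`. The step drawn here, read from left to right, is a six-electron ring opening of a 2H-thiopyran, in which the bond from sulfur to the saturated ring carbon breaks, to an open-chain thiocarbonyl compound with a cis middle double bond.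

Compare the two sides atom by atom and take no word for it. S6-C8 breaks, and the ring is gone. S6-C5, C8-C9 and C3-C7 each rise to a double bond. C9-C3 and C7-C5 each drop to a single bond. On the right, C8 still bears both methyl groups, C7 still bears the furan ring, and S6 sits at the end of the chain, doubly bonded to C5. One bond breaks and none forms.

Energies and the path itself lie beyond any drawing, and for those the calculation has to speak. For that, read every energy as electronic energy at B3LYP-D3(BJ)/def2-SVP in the gas phase unless the sentence names something else, and every barrier as measured from the minimum at the reactant end of the path. Likewise, the bond orders are of Wiberg's kind, in the IAO basis and the charges are IAO charges.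

Take S6-C8 a short way into the stretch in which the bonds change: how long is it, and at what energy? Once 5% of the stretch of the path in which the bonds change lies behind, the electronic energy at B3LYP-D3(BJ)/def2-SVP in the gas phase has come to 6.5 kcal/mol above the minimum at the reactant end of the path; S6-C8 measures 2.03 Å (bond order 0.88). At what place on the way does S6-C8 get through the middle of its change? S6-C8 has made half of its change by 52% of the stretch of the path in which the bonds change. Along the path the bonds change in one stage.

Where does the transition state lie? The transition state comes at 73% of the stretch of the path in which the bonds change. How high does it stand? The calculation gives a barrier of 24.1 kcal/mol at B3LYP-D3(BJ)/def2-SVP in the gas phase, in electronic energy, above the minimum at the reactant end of the path. Beside it stands a barrier of 32.2 kcal/mol at ωB97M-V/def2-TZVP//B3LYP-D3(BJ)/def2-SVP in the gas phase, in electronic energy, above the minimum at the reactant end of the path. And is S6-C8 early or late there? At the transition state the breaking bond stands at 78% of its change in bond order; under 40% counts as early and over 60% as late, so it is late; the per cent of the stretch measures something else, the place on the way.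

Just beyond the transition state, what are the length and bond order of S6-C8? Once 74% of the stretch of the path in which the bonds change lies behind, the electronic energy at B3LYP-D3(BJ)/def2-SVP in the gas phase has come to 24.1 kcal/mol above the minimum at the reactant end of the path; S6-C8 measures 2.70 Å (bond order 0.23). From the point at 74% of that stretch the energy has 3.5 kcal/mol yet to fall to the minimum at the product end of the path. The step as a whole carries a 20.6 kcal/mol reaction energy at B3LYP-D3(BJ)/def2-SVP in the gas phase, in electronic energy, between the minima at the two ends of the path.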